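I start with the drawing: `CCC1=C[C@@H](C)[C@@H]2C(C)=C[C@@](/C=C/c3ccccc3)(CC)[C@](C)([C:2](=O)[O-:9])[C@@H]12.C=C[CH2:6][Br:5]>>C=C[CH2:6][O:9][C:2](=O)[C@]1(C)[C@H]2C(CC)=C[C@@H](C)[C@@H]2C(C)=C[C@@]1(/C=C/c1ccccc1)CC.[Br-:5]`. C6 is a methylene carbon. It carries Br5 and a vinyl group. O9 is a carboxylate oxygen with a formal negative charge, and it sits on C2. C2 is attached to a ring carbon that also bears a methyl group. The neighbouring ring carbon bears an ethyl group and an alkene arm capped by a phenyl ring. Now the bonds. O9-C6 forms. C6-Br5 breaks. In the products O9 belongs to an allyl ester and Br5 is a bromide anion. A neural network potential, OrbMol v2, did the calculation.

The reaction is a substitution of halide by a carboxylate.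

Two questions are open. How high is the barrier? And which of its several numbers am I quoting? I name my terms now: barriers start at the separated molecules and are given as gas-phase electronic energy, save where noted.

The calculation gives this saddle point a -0.4 kcal/mol barrier, in electronic energy, above the separated molecules. Only one starting conformer was followed.

Next I change the kind of energy. Low modes after Grimme means that each vibration's entropy lies between that of a harmonic oscillator and that of a free rotor, the softer vibrations lying nearer the rotor, while zero-point energy and enthalpy stay harmonic. With that treatment the same saddle point has a 13.5 kcal/mol barrier, in free energy (Grimme, 1 atm), above the separated molecules. The barrier, counted from the separated molecules, rises by 13.9 kcal/mol when free energy (Grimme, 1 atm) takes the place of electronic energy.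

Now the standard state changes. I write down the new figure: an 11.6 kcal/mol barrier, in free energy (Grimme, 1 M), above the separated molecules. The barrier, counted from the separated molecules, rises by 12.0 kcal/mol when free energy (Grimme, 1 M) takes the place of electronic energy.

One thing remains. From where do I count? I take the second zero now, the two partners bound to each other. Counted from the complex of the two partners the barrier in electronic energy is 13.7 kcal/mol higher than counted from the separated molecules. The saddle point then has a 13.3 kcal/mol barrier, in electronic energy, above the complex of the two partners. Counted from the separated molecules this barrier is negative: the two first bind to the complex, and the saddle point still lies below where they started. I switch to free energy once more and note a 13.9 kcal/mol barrier, in free energy (Grimme, 1 atm), above the complex of the two partners. The potential imitates ωB97M-V/def2-TZVPD.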